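First thought, as the forecaster pictured it: an acyl group should hop from carbon to nitrogen over a three-atom unit. The forecaster reasoned that the imine nitrogen could use its lone pair to attack the carbonyl carbon, so that the step would look like an internal addition to the carbonyl joined to a carbon-carbon cleavage. It reasoned that the tight cyclic arrangement would be costly electronically, but that the electrophilic carbonyl carbon should ease it. The forecaster mistook the amidine group next to the carbonyl for an electron donor (bonded through its carbon, it in fact withdraws electrons), and so thought it should push the barrier up somewhat. From this it expected a barrier that would be high but reachable. The forecaster judged the product to be the stabler side, so the transition state should not be late. It expected both partial bonds to be present in the ring, with the breaking bond stretched and the forming bond somewhat shorter than that, and it guessed a central transition state.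

Now my own reading of the drawn structures, for later. The reactant is `[H]/N=C(\N)[C:3](=O)[CH:7](C)/[CH:9]=[N:4]/[H]` and the product is `[H]/N=C(\N)[C:3](=O)[NH:4]/[CH:9]=[CH:7]/C`. In the reactant C3 is the carbonyl carbon, bonded to the amidine carbon on one side and to C7 on the other. C7 carries a methyl group and C9, and C9 is double-bonded to N4, which bears one hydrogen. Between the two pictures C3-C7 breaks and N4-C3 forms. N4-C9 drops to a single bond, and C9-C7 rises to a double bond. The reacting atoms C3, C7, C9 and N4 make a ring of four atoms at the transition state. The amidine group, the carbonyl oxygen and the methyl group are drawn the same on both sides.

What does the ring look like at the saddle point? The calculation gives lengths of 2.00 Å for C3-C7 and 1.55 Å for N4-C3 at the transition state. A note on definitions before going on: the bond orders are of Wiberg's kind, in the IAO basis and the charges are IAO charges, at B3LYP-D3(BJ)/def2-SVP on the data set's geometries. For the two bonds of the migrating carbon the calculation gives a bond order of 0.47 for C3-C7 at the transition state and a bond order of 0.80 for N4-C3. The other two sides of the ring show a bond order of 1.59 for N4-C9 and a bond order of 1.23 for C9-C7. On how much of its change each bond shows: C3-C7 stands at 52% of its change in bond order, and N4-C3 stands at 67% of its change in bond order. Averaged, on average the two forming and breaking bonds stand at 60% of their change in bond order. The charges the calculation gives are 0.36 e on C3, -0.22 e on N4 and -0.23 e on C7.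

How high is it? Convention for the energies: unless something else is named, an energy here is an electronic energy at B3LYP-D3/TZVP in the gas phase, and a barrier is counted from the reactant as the data set optimised it on its own. The RGD1 data set gives the energies, at B3LYP-D3/TZVP; ours, on the set's geometries, are the bond orders and charges, at B3LYP-D3(BJ)/def2-SVP; the set assigned the saddle point to this reaction with a trained classifier, and it reports no path followed from it at a DFT level. The data set lists this step in the opposite direction: the side told here as the reactant is the one that it lists as the product, and the barrier told here is counted from the data set's own energies of the saddle point and of that side. For the acyl shift the calculation gives a barrier of 46.9 kcal/mol in electronic energy at B3LYP-D3/TZVP in the gas phase (above the reactant as the data set optimised it on its own). Between the two sides it gives a -13.1 kcal/mol reaction energy in electronic energy at B3LYP-D3/TZVP in the gas phase (between the molecules of the two sides, each as the data set optimised it on its own). For the way back the calculation gives a reverse barrier in electronic energy at B3LYP-D3/TZVP in the gas phase (above the product as the data set optimised it on its own) that comes to 60.0 kcal/mol.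

Item by item, then. On the barrier: the blind forecast of 38.0 kcal/mol for the barrier in electronic energy at B3LYP-D3/TZVP in the gas phase (above the reactant as the data set optimised it on its own) came out 8.9 kcal/mol too low. On the position of the transition state: the blind forecast that the transition state would be central holds: the transition state is central. On the breaking bond: the blind forecast of 2.05 Å for C3-C7 at the transition state came out 0.05 Å too long, which counts as a hit. On the forming bond: the forecast of 1.95 Å for N4-C3 came out 0.40 Å too long.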